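`Fc1ccc([C:8]#[N+:9][CH2-:2])cc1.CCOC[C:3]#[CH:5]>>CCOC[C:3]1=[CH:5][CH2:2][N:9]=[C:8]1c1ccc(F)cc1`

`Fc1ccc([C:8]#[N+:9][CH2-:2])cc1.COCC[C:3]#[CH:5]>>COCC[C:3]1=[CH:5][CH2:2][N:9]=[C:8]1c1ccc(F)cc1`

Read from left to right, both reactions drawn here are of one class: each is a 1,3-dipolar cycloaddition of a nitrile ylide to an alkyne.

The single change between the two structures lies in the side chain of the alkyne: the ethoxy member carries an ethoxy group and the methoxymethyl member a methoxymethyl group, each on the methylene carbon bonded to C3. That methylene is common to both alkynes, and it stands between the changed group and C3; the group itself sits on no reacting atom and next to none. The ether oxygen is bonded to that methylene in the ethoxy member and lies one carbon away from it in the methoxymethyl member, and the two alkynes are isomers. Each alkyne is terminal: C5 bears a hydrogen and C3 the side chain. The other molecule is the same in both members, a nitrile ylide in which C8 bears a fluorophenyl ring, with the fluorine para to C8, and N9 links C8 to the methylene end C2. The formal positive charge stands on N9 and the formal negative charge on C2.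

In both reactions two bonds form, C8-C3 and C2-C5, and none breaks. C3-C5 is drawn as a triple bond in the alkyne and as a double bond in the product. The triple bond between the carbon and nitrogen atoms of the ylide is drawn as a double bond in the product. Each product holds a five-membered ring of four carbon atoms and one nitrogen atom. Its atoms run C3, C5, C2, N9, C8 around the ring, with C2 as a methylene; the fluorophenyl ring stays on C8, the side chain stays on C3, and the product carries no formal charges.

The barriers are given in electronic energy, in the gas phase; a gap is called only where it is larger than 1.0 kcal/mol; the energies at both levels rest on the geometries optimised at B3LYP-D3(BJ)/def2-SVP; both members' barriers are counted from the separated molecules. For the ethoxy member the barrier at M06-2X/def2-TZVP is 6.8 kcal/mol, for the methoxymethyl member it is 9.8 kcal/mol; between the two lies a gap of 3.0 kcal/mol, the ethoxy member being the lower. At ωB97M-V/def2-TZVP, the ethoxy member has a barrier of 6.1 kcal/mol and the methoxymethyl member one of 9.5 kcal/mol, a gap of 3.4 kcal/mol with the ethoxy member as the lower. Set against M06-2X/def2-TZVP, ωB97M-V/def2-TZVP moves the ethoxy member's barrier by -0.7 kcal/mol and the methoxymethyl member's by -0.3 kcal/mol; the methoxymethyl member's barrier less the ethoxy member's makes a gap of +3.0 kcal/mol before the change and of +3.4 kcal/mol after, a move of 0.4 kcal/mol. With 173 pairs of 185 reactions of this class counted, 0.4 kcal/mol is the median size of a barrier's move and 0.2 kcal/mol that of a gap's; eight of ten gaps move by 0.3 kcal/mol or less; the order that is called at M06-2X/def2-TZVP, in 101 pairs, stands at ωB97M-V/def2-TZVP in 97, is turned round in none and is too close to call in 4; the count takes in this pair too. Where a further pair of the class comes in, the gap at ωB97M-V/def2-TZVP is estimated as the gap at M06-2X/def2-TZVP, plus or minus 0.3 kcal/mol in eight cases of ten; a barrier by itself moves by 0.4 kcal/mol in the median, at least twice as far as a gap (0.2 kcal/mol); these numbers leave aside how near either level comes to the truth. Here the gap moves by 0.4 kcal/mol, which is beyond the allowance of 0.3 kcal/mol; the ethoxy member has the lower barrier at M06-2X/def2-TZVP and at ωB97M-V/def2-TZVP alike: the order holds.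

How often such an estimate holds was counted on some computed cases of the class; for further cases it may hold less often.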